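The forecaster could see the structures, the bonds that change, the level and the medium; it could not see a single number of the calculation.

The reaction as drawn is `C[B:3](C)[O:5][C:6](C(F)F)=[CH2:1].[CH2:8]=[O:9]>>C[B:3](C)[O:9][CH2:8][CH2:1][C:6](C(F)F)=[O:5]`.

As drawn, from left to right, this step is an aldol addition of a boron enolate to an aldehyde over a ring of six in which boron passes from the enolate's oxygen to the aldehyde's.

Partner A is `[CH2:1]=[C:6]([O:5][B:3](C)C)C(F)F`, which bears C1, B3, O5 and C6, and partner B is `[CH2:8]=[O:9]`, which bears C8 and O9.

The drawing settles which atoms are involved. C6 carries O5 and the difluoromethyl group, and a double bond joins it to the methylene end C1. B3 is bonded to O5 and bears two methyl groups. In the other molecule, C8 is double-bonded to O9. C1-C8 and B3-O9 form, and O5-B3 breaks. C6-O5 rises to a double bond, while C1-C6 and O9-C8 each drop to a single bond. Going round C1, C6, O5, B3, O9 and C8 closes a ring of six atoms.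

How high should the barrier be? The forecaster reasoned that formaldehyde should be easy to attack because no substituent would hinder its approach. The forecaster thought that boron would be strongly Lewis acidic. Its coordination to O9 should activate the aldehyde and organise the ring. Against this, the difluoromethyl group was thought to draw electron density from the double bond and to raise the barrier somewhat. From these effects the forecaster judged how high the climb above the complex of the two partners should be.

What should the transition state look like? The forecaster expected a strongly downhill step with a very reactive aldehyde. The transition state should therefore come early. C1-C8 should still be long at that point. The forecaster reasoned that O5-B3 would stretch only slightly because boron would pick up O9 while still holding O5. The real cleavage of that bond would come after the saddle point.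

Now the calculation, and first the shape of its saddle point. The calculation locates one with a single imaginary frequency of 148i cm-1, and the six atoms of its ring lie as a chair. Of the stretching of the three forming and breaking bonds in the imaginary mode, C1-C8 makes up 95%.

How long is the contact between the two carbon atoms? The optimised structure has C1-C8 at 2.39 Å at the transition state. The forecast of 2.25 Å for C1-C8 was 0.14 Å too short, which counts as a hit. For comparison, the finished bond has C1-C8 at 1.54 Å at the product end of the path.

What has happened to the bond that has to break? The path gives O5-B3 at 1.39 Å at the reactant end of the path and then O5-B3 at 1.52 Å at the transition state. The forecast of 1.52 Å for O5-B3 was exactly right, which counts as a hit. On the boron atom itself, B3-O9 at the transition state, 1.61 Å, is longer than O5-B3, 1.52 Å. The finished bond to the aldehyde's oxygen has B3-O9 at 1.37 Å at the product end of the path.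

The next question needs a measure. By bond order is meant the Wiberg bond order in the IAO basis, by charge the IAO charge, at B3LYP-D3(BJ)/def2-SVP. The three forming and breaking bonds carry C1-C8 with a bond order of 0.24 at the transition state, B3-O9 with a bond order of 0.65 and O5-B3 with a bond order of 0.78. The remaining bonds of the ring show C6-O5 with a bond order of 1.25, C1-C6 with a bond order of 1.55 and O9-C8 with a bond order of 1.55. Put as progress, C1-C8 has made 25% of its change in bond order, while B3-O9 has made 51% of its change in bond order. O5-B3 has made 29% of its change in bond order. On average the three forming and breaking bonds stand at 35% of their change in bond order, with a synchronicity of 0.77 at the transition state. The blind forecast that the transition state would be early holds: this is an early transition state.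

Which way does charge run between the two molecules? Among the frontier orbitals, the gap from the HOMO of partner A to the LUMO of partner B at B3LYP-D3(BJ)/def2-SVP, 6.0 eV, is smaller than the gap from the HOMO of partner B to the LUMO of partner A at B3LYP-D3(BJ)/def2-SVP, 6.9 eV. At the saddle point, partner B has given up 0.15 e of charge at the transition state, and partner A has taken up 0.15 e of charge at the transition state. The boron atom has 0.43 e on B3 at the reactant end of the path and then 0.35 e on B3 at the transition state.

That leaves the energy of the step. Unless something else is named, an energy here is an electronic energy at M06-2X/def2-TZVP on geometries from B3LYP-D3(BJ)/def2-SVP in the gas phase, and a barrier is counted from the complex of the two partners. Between the two ends of the path stands a -24.4 kcal/mol reaction energy in electronic energy between the minima at the two ends of the path at M06-2X/def2-TZVP//B3LYP-D3(BJ)/def2-SVP in the gas phase. The climb to the saddle point is a barrier in electronic energy above the complex of the two partners at M06-2X/def2-TZVP//B3LYP-D3(BJ)/def2-SVP in the gas phase that comes to 6.0 kcal/mol. The blind forecast of 9.0 kcal/mol for the barrier in electronic energy above the complex of the two partners at M06-2X/def2-TZVP//B3LYP-D3(BJ)/def2-SVP in the gas phase was 3.0 kcal/mol too high.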